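What has to happen to the bonds in `C=C[C:4]#[N+:3][O-:7].CCN(C)[C:2]#[N:8]>>C=C[c:4]1[n:3][o:7][c:2](N(C)CC)[n:8]1`, and how high is the barrier?

Two bonds have to be made, C4-N8 and O7-C2. In exchange, two triple bonds of the drawing give up order: C4-N3 drops to a double bond, and N8-C2 drops to a double bond. As drawn, from left to right, this step is a 1,3-dipolar cycloaddition of a nitrile oxide to a nitrile.

Take the two molecules in turn. The nitrile oxide `C=C[C:4]#[N+:3][O-:7]` is an open chain that holds the atoms C4, N3 and O7 in a row. C4 is triply bonded to N3, N3 carries the formal positive charge, and O7, the terminal atom, carries the formal negative charge. On its other side C4 bears a vinyl group, whose two carbons keep their double bond as drawn.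

The nitrile `CCN(C)[C:2]#[N:8]` has its triple bond between C2 and N8. N8 is a terminal atom with no substituent. C2 bears an amino nitrogen that carries an ethyl group and a methyl group, and this nitrogen keeps all three of its bonds as drawn.

The two molecules meet end to end: C4 of the nitrile oxide joins N8 of the nitrile, and O7 joins C2. At the saddle point the reacting atoms C4, N3, O7, C2 and N8 form a ring of five atoms.

New in the product `C=C[c:4]1[n:3][o:7][c:2](N(C)CC)[n:8]1` is a ring of five atoms, closed by C4-N8 and O7-C2. C4 now bears the vinyl group, C2 bears the amino group, and the formal charges are gone.

Both barriers are electronic energies in the gas phase, counted from the separated molecules, on geometries from B3LYP-D3(BJ)/def2-SVP. This step's barrier is 13.0 kcal/mol at M06-2X/def2-TZVP and 10.5 kcal/mol at ωB97M-V/def2-TZVP: it moves by -2.5 kcal/mol. The class's own record, 56 steps computed alike: a median move of -2.9 kcal/mol, eight of ten from -3.3 kcal/mol to -2.1 kcal/mol: this step lies inside that span. What to allow for on a next step of this class computed alike: 0.8 kcal/mol around the barrier at M06-2X/def2-TZVP with the class's median added, as in eight of ten or more of these steps. On this step itself 13.0 kcal/mol with the median added gives 10.1 kcal/mol, 0.4 kcal/mol from the 10.5 kcal/mol at ωB97M-V/def2-TZVP: within that allowance; without the median added the miss is 2.5 kcal/mol; this step is itself among the 56 steps counted.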